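The cyclopropyl member: `C[C:2](C)=[CH:5][CH2:9][O:3][S@:8](=O)C1CC1>>C[C:2](C)([CH:5]=[CH2:9])[S:8](=O)(C1CC1)=[O:3]`. The cyano member: `C[C:2](C)=[CH:5][CH2:9][O:3][S@:8](=O)C#N>>C[C:2](C)([CH:5]=[CH2:9])[S:8](=O)(C#N)=[O:3]`. The two reactions shown share their class: either one, taken from left to right as drawn, is a [2,3] rearrangement of an allyl sulfinate to an allyl sulfone.

The cyclopropyl member and the cyano member share the same allyl chain and the same reacting atoms. On the left-hand side of each stands an allyl sulfinate: C2, which carries two methyl groups, has a double bond to C5; C5 is joined to the methylene carbon C9, C9 to O3, and O3 to the sulfur atom S8, which also bears a second oxygen. On the right-hand side stands an allyl sulfone: S8 holds O3 and the second oxygen as its two sulfonyl oxygens, C2 is bonded to S8, and C5 and C9 form a terminal vinyl group on C2. The right-hand side has the new bond C2-S8, and C9-O3 breaks. C5-C9 rises to a double bond, O3-S8 rises to a double bond, and C2-C5 drops to a single bond. The one group that is changed is the remaining substituent on S8: a cyclopropyl group in the cyclopropyl member, a cyano group in the cyano member. On both sides that group stands on S8 itself, one of the atoms whose bonds change.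

At neither level is a structure relaxed again: reactants and products stand as optimised at B3LYP-D3(BJ)/def2-SVP; neither the kind of energy nor the medium changes: each number is an electronic reaction energy in the gas phase; either member's reaction energy is a difference between the reactant and the product, each at its lowest located minimum: right-hand side less left-hand side; which member has the lower, that is the more negative, reaction energy is said only for differences above 1.0 kcal/mol. The cyclopropyl member has a reaction energy of 1.3 kcal/mol at B3LYP-D3(BJ)/def2-SVP, the cyano member one of 8.6 kcal/mol; the two differ by 7.3 kcal/mol, with the cyclopropyl member the lower. At B3LYP-D3(BJ)/def2-TZVP the cyclopropyl member shows a reaction energy of -10.6 kcal/mol, the cyano member one of -3.2 kcal/mol; the difference comes to 7.4 kcal/mol, and the lower value belongs to the cyclopropyl member. On paper, the cyano member's reaction forwards and the cyclopropyl member's backwards add up to an exchange, whose energy is the cyano member's reaction energy less the cyclopropyl member's. The cyclopropyl member's reaction energy shifts by -11.9 kcal/mol between B3LYP-D3(BJ)/def2-SVP and B3LYP-D3(BJ)/def2-TZVP; the cyano member's shifts by -11.8 kcal/mol; that takes the difference from +7.3 kcal/mol to +7.4 kcal/mol: a change of 0.1 kcal/mol. In this class, where 97 pairs of 65 reactions are counted, 0.4 kcal/mol is the median size of a difference's change, 14.0 kcal/mol that of a reaction energy's shift; in eight pairs out of ten the change is 0.8 kcal/mol or less; a lower member can be named at B3LYP-D3(BJ)/def2-SVP in 62 pairs: at B3LYP-D3(BJ)/def2-TZVP the same member is lower in 54, the other in none, and the call is too close in 8; this pair was itself counted. Given a further pair from this class, take the difference as it stands at B3LYP-D3(BJ)/def2-SVP and use that value at B3LYP-D3(BJ)/def2-TZVP: eight pairs out of ten stay within 0.8 kcal/mol; the ranking is kept in 54 of 62 ranked pairs; single reaction energies are shifted at least twice as much, 14.0 kcal/mol against 0.4 kcal/mol in the median; agreement between the two settings is counted; the accuracy of either level is a separate matter. This pair's own difference changes by 0.1 kcal/mol between the two settings, within the rule's 0.8 kcal/mol; the cyclopropyl member stays the lower member, at B3LYP-D3(BJ)/def2-SVP and at B3LYP-D3(BJ)/def2-TZVP.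

How often such an estimate holds was counted on some computed cases of the class; for further cases it may hold less often.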